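Study note on one step, drawn as `O=[N+]([O-])c1ccc([C:7]2=[CH:4][C@@H:8]3[C:3](C(F)(F)F)=[CH:1][C@H:5]2[C:6](=O)[O:11]3)cc1>>O=[C:6]=[O:11].O=[N+]([O-])c1ccc(-[c:7]2[cH:5][cH:1][c:3](C(F)(F)F)[cH:8][cH:4]2)cc1`.

The forecaster pictured the lactone bridge leaving as carbon dioxide while the remaining carbons would become a benzene ring. The step drawn here, read from left to right, is a retro-Diels-Alder loss of carbon dioxide from the bicyclic adduct of a 2-pyrone and an alkyne.

Reading the drawing: the reactant is bicyclic, a six-membered carbon ring spanned by a lactone bridge. C5 and C8 are the two bridgeheads. C5 carries the carbonyl carbon C6, and C8 carries the ring oxygen O11. Between the bridgeheads the ring runs through C1 and C3 on one side and through C7 and C4 on the other. C1-C3 and C7-C4 are the drawn double bonds of the ring. The trifluoromethyl group stands on C3, and the nitrophenyl group stands on C7. C5-C6 and C8-O11 break, the bridge leaves as `O=C=O`, and the ring carbons end up in the benzene ring of `O=[N+]([O-])c1ccc(-c2ccc(C(F)(F)F)cc2)cc1`.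

The forecaster reasoned that the new benzene ring and the release of a very stable small molecule would make the step strongly downhill. The forecaster concluded that the saddle point should therefore sit on the reactant side. Both breaking bonds were expected to be only moderately stretched. The forecaster argued that the two bonds should differ. C8-O11 was expected to be weaker and more polarizable than C5-C6. The oxygen lone pairs were expected to stabilize charge as that bond broke. C8-O11 was expected to run ahead and to be the longer of the two at the transition state, with C5-C6 lagging somewhat. The forecaster judged that the nitrophenyl and trifluoromethyl groups would withdraw electron density from the developing ring and slightly weaken the bridging bonds. The forecaster reasoned that this electron-poor ring should put the barrier toward the lower part of the range for bicyclic lactones of this sort.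

Now the calculation, beginning with the energies. What follows is electronic energy at ωB97M-V/def2-TZVP on geometries from B3LYP-D3(BJ)/def2-SVP in the gas phase wherever nothing else is named, with each barrier counted from the reactant at its lowest located minimum. For the overall balance of the step, the calculation has a reaction energy in electronic energy between the separate, relaxed molecules of the two sides at ωB97M-V/def2-TZVP//B3LYP-D3(BJ)/def2-SVP in the gas phase that comes to -44.1 kcal/mol. The height of the climb comes next. Keeping the structures of the saddle point and of the minima on both sides as B3LYP-D3(BJ)/def2-SVP gave them, the barrier in electronic energy above the reactant at its lowest located minimum in the gas phase is 14.4 kcal/mol at B3LYP-D3(BJ)/def2-SVP, 14.1 kcal/mol at B3LYP/6-31G(d), 20.2 kcal/mol at M06-2X/6-31G(d), 19.5 kcal/mol at M06-2X/def2-TZVP and 19.1 kcal/mol at ωB97M-V/def2-TZVP. The blind forecast of 27.0 kcal/mol for the barrier in electronic energy above the reactant at its lowest located minimum at ωB97M-V/def2-TZVP//B3LYP-D3(BJ)/def2-SVP in the gas phase lies 7.9 kcal/mol over the calculated value.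

Geometry is the next question. Along the path one meets C5-C6 measuring 1.55 Å at the reactant end of the path, then C5-C6 measuring 1.74 Å at the transition state. The forecast of 2.15 Å for C5-C6 is 0.41 Å longer than the calculated value. The carbon-oxygen bond has C8-O11 measuring 1.46 Å at the reactant end of the path, then C8-O11 measuring 1.92 Å at the transition state. The forecast of 2.28 Å for C8-O11 is 0.36 Å longer than the calculated value.

Bond orders and charges come in now. Charges are IAO charges and bond orders are Wiberg bond orders in the IAO basis, at B3LYP-D3(BJ)/def2-SVP. On the bridge oxygen the path runs from O11 with a charge of -0.33 e at the reactant end of the path to O11 with a charge of -0.39 e at the transition state. On the carbonyl carbon it runs from C6 with a charge of 0.52 e at the reactant end of the path to C6 with a charge of 0.53 e at the transition state. The drawn double bonds of the ring carry C1-C3 with a bond order of 1.67 and C7-C4 with a bond order of 1.62. The ring bonds at C5 carry C5-C1 with a bond order of 1.11 and C5-C7 with a bond order of 1.07. Those at C8 carry C3-C8 with a bond order of 1.13 and C8-C4 with a bond order of 1.19. The bond that stays inside the bridge carries O11-C6 with a bond order of 1.41. The two breaking bonds show C5-C6 with a bond order of 0.65 and C8-O11 with a bond order of 0.45. C5-C6 stands at 28% of its change in bond order, and C8-O11 stands at 49% of its change in bond order. On average the two breaking bonds stand at 39% of their change in bond order. As for the sequence, along the path C8-O11 changes before C5-C6. On the shape of the profile, the path has a single stage. The blind forecast that the transition state would be early holds: the saddle point is early.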